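In `C[S:2][O:4][CH2:8][C:5]#[C:6]c1ccc(C(F)(F)F)cc1` a methyl group sits on S2, and S2 is joined to O4. O4 is joined to the methylene carbon C8, C8 is joined to the alkyne carbon C5, and the other alkyne carbon, C6, bears a benzene ring with a trifluoromethyl group opposite the point of attachment. The reaction as drawn is `C[S:2][O:4][CH2:8][C:5]#[C:6]c1ccc(C(F)(F)F)cc1>>C[S@@:2](=[O:4])[C:6](c1ccc(C(F)(F)F)cc1)=[C:5]=[CH2:8]`. The step drawn here, read from left to right, is a [2,3]-sigmatropic rearrangement of a propargylic sulfenate to an allenyl sulfoxide.

Between the two sides, C6-S2 forms and C8-O4 breaks. C5-C8 gains double-bond character, and so does O4-S2. C6-C5 is drawn as a triple bond on the left and as a double bond on the right. At the transition state the reacting atoms S2, O4, C8, C5 and C6 form a ring of five atoms.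

The forecaster reasoned that one cyclic transition state could carry all of this reorganisation. It concluded that no intermediate was called for, so the path should run in one stage. It reasoned that a weak sulfur-oxygen single bond would give way to a strong, polar sulfoxide bond, so the step should release energy and the transition state should lie early. The forecaster expected C8-O4 to change ahead of C6-S2, since it judged the carbon-oxygen bond at C8 to be the weaker and more polarised of the two. The forecaster thought that sulfur would have to reach across to the aryl-bearing C6, and that C6-S2 would lag for that reason. The forecaster argued that the trifluoromethyl group would make C6 electron-poor, and that this should lower the barrier.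

Now to the calculation. Energies are given in electronic energy at B3LYP-D3(BJ)/def2-SVP in the gas phase, unless something else is named, and a barrier is counted from the minimum at the reactant end of the path. By bond order is meant the Wiberg bond order in the IAO basis, by charge the IAO charge.

Take the bonds C6-S2 and C8-O4: 26% into the stretch of the path in which the bonds change, the electronic energy at B3LYP-D3(BJ)/def2-SVP in the gas phase stands at 14.8 kcal/mol above the minimum at the reactant end of the path; C6-S2 is 2.57 Å long (bond order 0.14), C8-O4 is 1.50 Å long (0.85).

Where does the transition state lie? The transition state comes at 49% of the stretch of the path in which the bonds change. The blind forecast that the transition state would be early does not hold: judged by how far the bond changes have come, the transition state is central.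

How high is it? The calculation gives a 21.3 kcal/mol barrier in electronic energy above the minimum at the reactant end of the path at B3LYP-D3(BJ)/def2-SVP in the gas phase. Beside it stands a 21.7 kcal/mol barrier in electronic energy above the minimum at the reactant end of the path at ωB97M-V/def2-TZVP//B3LYP-D3(BJ)/def2-SVP in the gas phase. The blind forecast of 17.0 kcal/mol for the barrier in electronic energy above the minimum at the reactant end of the path at B3LYP-D3(BJ)/def2-SVP in the gas phase came out 4.3 kcal/mol too low.

Do C6-S2 and C8-O4 change one after the other or side by side? C6-S2 is half changed at 47% of the stretch of the path in which the bonds change, and C8-O4 is half changed at 50% of that stretch. The blind forecast that C8-O4 would change before C6-S2 along the path does not hold: along the path C6-S2 and C8-O4 change together.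

How many stages does the path run through? The forecast that the path would run in one stage holds: the path has a single stage.

Back to C6-S2 and C8-O4: 100% into the stretch of the path in which the bonds change, the electronic energy at B3LYP-D3(BJ)/def2-SVP in the gas phase stands at 10.4 kcal/mol above the minimum at the reactant end of the path; C6-S2 is 1.92 Å long (bond order 0.72), C8-O4 is 2.86 Å long (0.04).

At 100% of that stretch the path is not yet at its end: the energy there lies 2.9 kcal/mol above the minimum at the product end of the path. The step comes with a reaction energy in electronic energy between the minima at the two ends of the path at B3LYP-D3(BJ)/def2-SVP in the gas phase that comes to 7.5 kcal/mol. The def2-SVP basis is too small for the bonds of oxidised sulfur. B3LYP-D3(BJ)/def2-SVP puts this step's reaction energy too high: on the same geometries ωB97M-V/def2-TZVP gives -1.9 kcal/mol. By experiment this kind of rearrangement runs downhill, even where a calculation makes it uphill: in solution, propargylic sulfenates as a rule turn wholly into the allenyl sulfoxides.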